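`C[Si](C)(C)[C@H:7]1[CH:2]=[CH:9][O:8]1>>C[Si](C)(C)/[CH:7]=[CH:2]/[CH:9]=[O:8]`

`FC(F)(F)O[C@H:7]1[CH:2]=[CH:9][O:8]1>>FC(F)(F)O/[CH:7]=[CH:2]/[CH:9]=[O:8]`

Each of the two reactions drawn here, read from left to right, is a four-electron ring opening of a 2H-oxete.

Both reactions start from the same four-membered ring of C7, C2, C9 and O8, in which C2 and C9 share a double bond, O8 bridges C9 and C7, and C7 is a saturated ring carbon carrying one hydrogen and one substituent. In both, one bond breaks: O8-C7, and the ring opens there. C2-C7 rises to a double bond, C9-C2 drops to a single bond, and O8-C9 rises to a double bond. The one group that is changed stands on C7: the trimethylsilyl member has silicon bound to C7, and the trifluoromethoxy member has the oxygen of its trifluoromethoxy group bound to C7. C7 is a reacting atom, the one that loses its bond to O8. Each product is an open-chain unsaturated aldehyde, with C9 as the aldehyde carbon and the changed group at the C7 end of the C2-C7 double bond.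

The numbers compared are electronic energies at B3LYP-D3(BJ)/def2-SVP; both members' barriers are counted from the reactant at its lowest located minimum; which barrier is the lower is said only for gaps over 1.0 kcal/mol; the energies in both media rest on the geometries optimised in the gas phase.

In the gas phase the barrier is 25.4 kcal/mol for the trimethylsilyl member and 16.5 kcal/mol for the trifluoromethoxy member: the two lie 8.9 kcal/mol apart, and the trifluoromethoxy member has the lower barrier.

The trimethylsilyl member comes to a barrier of 24.1 kcal/mol in a conductor-like polarizable continuum model of acetonitrile, the trifluoromethoxy member to one of 16.2 kcal/mol; the trifluoromethoxy member's is the lower by 7.9 kcal/mol.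

From the gas phase to the conductor-like model of acetonitrile the trimethylsilyl member's barrier moves by -1.3 kcal/mol and the trifluoromethoxy member's by -0.3 kcal/mol; taken as the trifluoromethoxy member's barrier less the trimethylsilyl member's, the gap is -8.9 kcal/mol in the gas phase and -7.9 kcal/mol in the conductor-like model of acetonitrile, a move of 1.0 kcal/mol.

For the 367 pairs counted in this class, which 263 reactions make up, a single barrier moves by a median of 1.8 kcal/mol, the gap of a pair by a median of 0.4 kcal/mol, signs left aside; eight of ten gaps stay within 0.9 kcal/mol; where the gap is called in the gas phase, in 295 pairs, the order holds in the conductor-like model of acetonitrile in 286, turns in none and is too close to call in 9; the class's count takes in this pair too.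

Should a further pair of this class come up, the gap in the conductor-like model of acetonitrile is usually found within 0.9 kcal/mol of the gap in the gas phase; the barriers themselves move at least twice as far: 1.8 kcal/mol in the median against 0.4 kcal/mol; the 0.9 kcal/mol comes from the spread of the gaps' moves and says nothing of the error of the continuum model.

The gap of this pair moves by 1.0 kcal/mol, which lies beyond the 0.9 kcal/mol that covers eight cases of ten; the pair's order holds: the trifluoromethoxy member has the lower barrier in the gas phase and in the conductor-like model of acetonitrile.

How often such an estimate holds was counted on some computed cases of the class; for further cases it may hold less often.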